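`O=C1CC/[N+:8](=[CH:9]/C2CC2)[N-:6]1.C[N:2]=[CH2:5]`

Two new bonds have to be made, C9-C5 and N6-N2, in `O=C1CC/[N+:8](=[CH:9]/C2CC2)[N-:6]1.C[N:2]=[CH2:5]>>C[N:2]1[N:6]2C(=O)CC[N:8]2[C@@H:9](C2CC2)[CH2:5]1`. Nothing drawn has to break outright: C9-N8 drops to a single bond, and C5-N2 drops to a single bond.

Reading the partners: `O=C1CC/[N+:8](=[CH:9]/C2CC2)[N-:6]1` is built on a five-membered ring with a carbonyl group in it. The charges are drawn on N8, positive, and N6, negative. N8 is double-bonded to C9, which bears the cyclopropyl group. The other partner, `[CH2:5]=[N:2]C`, has a methyl group on N2, and N2 is double-bonded to the methylene end C5. In the product `CN1C[C@H](C2CC2)N2CCC(=O)N12` the formal charges are gone, and two five-membered rings share an edge.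

As drawn, from left to right, this step is a 1,3-dipolar cycloaddition of an azomethine imine to an imine. This way round is one of two ways in which these two partners could add; calculation alone does not settle which way such partners take in an experiment.

The transition state on this path has the exo shape. Open questions: how high is that saddle point, what becomes of the height as one kind of energy replaces another, and where does the path end?

Height first. What follows is electronic energy at ωB97M-V/def2-TZVP on geometries from B3LYP-D3(BJ)/def2-SVP in the gas phase, with each barrier counted from the separated molecules, wherever nothing else is named. The climb to the saddle point comes out as an 18.6 kcal/mol barrier at ωB97M-V/def2-TZVP//B3LYP-D3(BJ)/def2-SVP in the gas phase, in electronic energy, above the separated molecules. That is the starting rung of these notes: every kind of energy below refers to this same saddle point and these same separated molecules.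

Next rung. Zero-point energy is the vibrational energy that every molecule retains at absolute zero. With that term included, the step carries a 20.1 kcal/mol barrier at ωB97M-V/def2-TZVP//B3LYP-D3(BJ)/def2-SVP in the gas phase, in electronic energy with zero-point energy, above the separated molecules. For the geometry method on its own, the barrier, counted from the separated molecules, rises by 1.5 kcal/mol when electronic energy with zero-point energy takes the place of electronic energy at B3LYP-D3(BJ)/def2-SVP in the gas phase.

Enthalpy comes next, and the saddle point stands at a 19.4 kcal/mol barrier at ωB97M-V/def2-TZVP//B3LYP-D3(BJ)/def2-SVP in the gas phase, in enthalpy, above the separated molecules.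

Then free energy, in its plain harmonic form, where the step carries a 33.0 kcal/mol barrier at ωB97M-V/def2-TZVP//B3LYP-D3(BJ)/def2-SVP in the gas phase, in free energy (harmonic, 1 atm), above the separated molecules. For the geometry method again, the barrier, counted from the separated molecules, rises by 14.4 kcal/mol when free energy (harmonic, 1 atm) takes the place of electronic energy at B3LYP-D3(BJ)/def2-SVP in the gas phase. Switching the treatment of the low modes turns that figure into a 33.2 kcal/mol barrier at ωB97M-V/def2-TZVP//B3LYP-D3(BJ)/def2-SVP in the gas phase, in free energy (low modes after Grimme, 1 atm), above the separated molecules.

The standard state is the remaining choice. Changing it in the harmonic treatment gives a 31.1 kcal/mol barrier at ωB97M-V/def2-TZVP//B3LYP-D3(BJ)/def2-SVP in the gas phase, in free energy (harmonic, 1 M), above the separated molecules. Changing it with the low modes treated after Grimme gives a 31.3 kcal/mol barrier at ωB97M-V/def2-TZVP//B3LYP-D3(BJ)/def2-SVP in the gas phase, in free energy (low modes after Grimme, 1 M), above the separated molecules.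

Now the end of the path. The calculation finds a reaction energy of -7.1 kcal/mol at ωB97M-V/def2-TZVP//B3LYP-D3(BJ)/def2-SVP in the gas phase, in electronic energy, between the minima at the two ends of the path. The other method gives a reaction energy of -2.8 kcal/mol at B3LYP-D3(BJ)/def2-SVP in the gas phase, in electronic energy, between the minima at the two ends of the path.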